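`CC(=O)/[CH:3]=[N+:5](\C)[CH2-:9].CO/[CH:2]=[CH:6]/C`

Two bonds to make, C3-C6 and C9-C2, and none to break outright: `CC(=O)/[CH:3]=[N+:5](\C)[CH2-:9].CO/[CH:2]=[CH:6]/C>>CO[C@@H:2]1[CH2:9][N:5](C)[C@@H:3](C(C)=O)[C@H:6]1C`.

As drawn, from left to right, this step is a 1,3-dipolar cycloaddition of an azomethine ylide to an alkene.

The ylide is a chain of three atoms, C3, N5 and C9. C3 carries one hydrogen and an acetyl group and has a double bond to N5. N5 bears a methyl group and the formal plus charge. C9 is a methylene end with the formal minus charge, and as drawn it stands trans to the acetyl group across the double bond. The alkene has its double bond between C2 and C6. C2 carries one hydrogen and a methoxy group, C6 one hydrogen and a methyl group, and the methoxy and methyl groups stand trans across that double bond. The acetyl-bearing end C3 meets the methyl-bearing C6, and the methylene end C9 meets the methoxy-bearing C2. C6-C2 drops to a single bond. The double bond at N5 is gone too, and both formal charges with it. New in the product is a saturated five-membered ring of N5, C3, C6, C2 and C9, with stereocentres at C2, C3 and C6 and a neutral amine nitrogen at N5. The transition state is endo, with the acetyl carbonyl group s-cis to the C3-N5 double bond. Endo and exo go by the alkene's methyl group here, and not by its ether group.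

In this class two molecules meet at the saddle point; level, geometries and harmonic frequencies: B3LYP-D3(BJ)/def2-SVP; ideal gases, 298.15 K, 1 atm each; barriers count from the separated molecules. A Gibbs free energy of activation adds to the electronic barrier the changes in zero-point energy, thermal enthalpy and, times minus the temperature, entropy. On this step a correction of +13.5 kcal/mol links the electronic barrier, 5.1 kcal/mol, to the barrier in free energy, 18.6 kcal/mol. At the saddle point the two partners travel and tumble as one body; the free motion that is lost shows in the entropy term, +12.9 kcal/mol by itself. 170 steps counted for the class: a median correction of +14.3 kcal/mol, four in five between +13.3 kcal/mol and +15.2 kcal/mol; this step's correction lies inside that range. With 14.3 kcal/mol added, the electronic barrier met the barrier in free energy within 1.0 kcal/mol in at least four of five counted steps; the same serves for a further step of the class. Tried on this step: 5.1 kcal/mol and 14.3 kcal/mol add up to 19.4 kcal/mol; the calculation gives 18.6 kcal/mol: 0.8 kcal/mol off, inside the margin.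

How often such an estimate holds was counted on some computed cases of the class; for further cases it may hold less often.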